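`[cH:1]1[cH:5][cH:4][n:8][n:7][cH:3]1.CC(C)/[CH:2]=[CH:9]/[N+](=O)[O-]>>CC(C)[C@H:2]1[C@@H:4]2[CH:5]=[CH:1][C@@H:3]([N:7]=[N:8]2)[C@@H:9]1[N+](=O)[O-]`

`[cH:1]1[cH:5][cH:4][n:8][n:7][cH:3]1.CO/[CH:2]=[CH:9]/[N+](=O)[O-]>>CO[C@H:2]1[C@@H:4]2[CH:5]=[CH:1][C@@H:3]([N:7]=[N:8]2)[C@@H:9]1[N+](=O)[O-]`

The two reactions shown share their class: either one, taken from left to right as drawn, is a Diels-Alder reaction of an azine with an alkene or allene.

The isopropyl member and the methoxy member start from the same azine, whose ring runs C1, C5, C4, N8, N7, C3, and each has an alkene C2-C9 with a nitro group on C9. Two separate molecules stand on the left-hand side of each reaction. One bicyclic molecule stands on the right-hand side, with C3 and C4 linked by three bridges: N7-N8, C1-C5 and C9-C2.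

In both members, the right-hand side has two new bonds: C4-C2 forms and C3-C9 forms. No connection between two atoms is lost. C2-C9 drops to a single bond. In the azine ring, N8-N7 and C1-C5 rise to double bonds, while C4-N8, N7-C3, C5-C4 and C1-C3 drop to single bonds.

The one group that is changed stands on C2: an isopropyl group, attached through its middle carbon, in the isopropyl member, and a methoxy group, attached through its oxygen, in the methoxy member. On both sides of each reaction, that group sits directly on C2, an atom whose bonds change: an alkene carbon on the left, a ring carbon bonded to C4 and C9 on the right.

The same structures, optimised at B3LYP-D3(BJ)/def2-SVP, are used for both kinds of energy, and the harmonic frequencies come from that level; lower means further towards the negative; at 1.0 kcal/mol or less apart, two reaction energies are too close to call; the level B3LYP-D3(BJ)/def2-SVP and the gas phase are common to the four reaction energies; both reaction energies are defined alike: the difference between the separate, relaxed molecules of the two sides, with the left-hand side subtracted; free energy is meant at 298.15 K, with each molecule as an ideal gas at 1 atm; two molecules end as one in both reactions: translation and rotation are given up for vibration, a loss of entropy that the free energy counts and the electronic energy does not.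

In electronic energy the reaction energy of the isopropyl member is -7.7 kcal/mol and that of the methoxy member -1.1 kcal/mol: a difference of 6.6 kcal/mol, and the isopropyl member lies lower.

In free energy, 9.8 kcal/mol is computed as the reaction energy of the isopropyl member, 14.4 kcal/mol as that of the methoxy member, so that the isopropyl member lies 4.6 kcal/mol lower.

On paper, the methoxy member's reaction forwards and the isopropyl member's backwards add up to an exchange, whose energy is the methoxy member's reaction energy less the isopropyl member's.

From electronic energy to free energy, +17.5 kcal/mol is the shift of the isopropyl member's reaction energy and +15.5 kcal/mol that of the methoxy member's; with its sign, the difference is +6.6 kcal/mol before and +4.6 kcal/mol after the change, 2.0 kcal/mol apart.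

For 319 counted pairs from 277 reactions of the class, this change of the kind of energy shifts a reaction energy by 18.9 kcal/mol and the difference within a pair by 0.6 kcal/mol, median sizes; in eight pairs out of ten the difference changes by at most 1.1 kcal/mol; a lower member is named in electronic energy in 233 pairs; in free energy that member stays lower in 213, gives way in none, and the call is too close in 20; this pair is one of the pairs counted for the class.

On a further pair from this class, take the difference in free energy to be its value in electronic energy: within 1.1 kcal/mol of that value eight times out of ten; the lower member stays the lower in 213 of 233 pairs that can be ranked; for a single reaction energy the median shift is 18.9 kcal/mol: at least twice a difference's 0.6 kcal/mol; what is measured is the change of the kind of energy, not the error of the harmonic treatment.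

Held against that rule, this pair's difference changes by 2.0 kcal/mol, outside the rule's 1.1 kcal/mol; the ranking is the same both times: the isopropyl member lies lower in electronic energy and in free energy.

How often such an estimate holds was counted on some computed cases of the class; for further cases it may hold less often.

The electronic reaction energy is better taken from ωB97M-V/def2-TZVP, which on the same geometries gives -7.0 kcal/mol for the methoxy member.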